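Before any number is taken on trust, what has to happen to the bonds? In `N[C:1](=O)[CH2:5][NH:6][CH3:8]` C5-C1 breaks, and C8-H8 breaks as well. C1-H8 forms. The hydrogen H8 leaves the methyl carbon C8 and ends on the amide carbon C1, while C1 lets go of the methylene carbon C5. What remains is `[NH+:6](=[CH2:8])[CH2-:5]`, drawn with a positive formal charge on N6 and a negative one on C5, beside `N[CH:1]=O`. In the drawing C8-N6 rises to a double bond. At the saddle point the reacting atoms form a ring of five atoms: C1, C5, N6, C8 and H8.

One molecule turns into two fragments, and one of the fragments carries separated formal charges. How high is the saddle point above the starting amide? And how does the answer depend on the level that is asked? A barrier is a barrier at some level. The convention comes ahead of the energies: what follows is electronic energy at B3LYP-D3(BJ)/def2-SVP in the gas phase wherever nothing else is named, with each barrier counted from the minimum at the reactant end of the path. The saddle point and the minima on both sides of it were optimised at that level; every other level is a single point on those structures.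

What does the geometry's own level say? The climb comes out as a barrier of 67.4 kcal/mol in electronic energy above the minimum at the reactant end of the path at B3LYP-D3(BJ)/def2-SVP in the gas phase. Where does the path end? The calculation finds a 47.3 kcal/mol reaction energy in electronic energy between the minima at the two ends of the path at B3LYP-D3(BJ)/def2-SVP in the gas phase.

The next thing to know is the part of the dispersion term. With that term left out, the same structures give a barrier of 67.9 kcal/mol in electronic energy above the minimum at the reactant end of the path at B3LYP/def2-SVP//B3LYP-D3(BJ)/def2-SVP in the gas phase. Stated as a shift, at B3LYP-D3(BJ)/def2-SVP, in electronic energy, the D3(BJ) dispersion term moves the barrier, counted from the minimum at the reactant end of the path, by 0.6 kcal/mol, which counts as about the same. For the far end of the path this level has a 46.0 kcal/mol reaction energy in electronic energy between the minima at the two ends of the path at B3LYP/def2-SVP//B3LYP-D3(BJ)/def2-SVP in the gas phase.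

Now a level that differs in both the functional and the basis set. Here the computed value is a barrier of 73.5 kcal/mol in electronic energy above the minimum at the reactant end of the path at M06-2X/def2-TZVP//B3LYP-D3(BJ)/def2-SVP in the gas phase. As for the difference, set against B3LYP-D3(BJ)/def2-SVP, M06-2X/def2-TZVP//B3LYP-D3(BJ)/def2-SVP raises the barrier, counted from the minimum at the reactant end of the path, by 6.1 kcal/mol, both in electronic energy in the gas phase. The two ends of the path are separated by a 51.0 kcal/mol reaction energy in electronic energy between the minima at the two ends of the path at M06-2X/def2-TZVP//B3LYP-D3(BJ)/def2-SVP in the gas phase.

One level is still to be asked, with the same basis set as the one just named. What does it make of the products? It returns a 52.7 kcal/mol reaction energy in electronic energy between the minima at the two ends of the path at ωB97M-V/def2-TZVP//B3LYP-D3(BJ)/def2-SVP in the gas phase. And of the saddle point? The single points yield a barrier of 73.8 kcal/mol in electronic energy above the minimum at the reactant end of the path at ωB97M-V/def2-TZVP//B3LYP-D3(BJ)/def2-SVP in the gas phase. Against the starting level, set against B3LYP-D3(BJ)/def2-SVP, ωB97M-V/def2-TZVP//B3LYP-D3(BJ)/def2-SVP raises the barrier, counted from the minimum at the reactant end of the path, by 6.4 kcal/mol, both in electronic energy in the gas phase.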